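A forecaster given only the structures, the bonds that change, the level and the medium could read connectivity and substituents, and could see no number from the calculation. The step as drawn is `C[C:2](C)=[CH:3][N+](=O)[O-].Fc1cc(F)cc([C:4](=[O:5])[O:9][OH:6])c1>>C[C:2]1(C)[C@@H:3]([N+](=O)[O-])[O:6]1.Fc1cc(F)cc([C:4]([OH:5])=[O:9])c1`. The step drawn here, read from left to right, is an epoxidation of an alkene by a peracid (the Prilezhaev reaction). Partner A is `C[C:2](C)=[CH:3][N+](=O)[O-]`, which bears C2 and C3, and partner B is `[O:5]=[C:4]([O:9][OH:6])c1cc(F)cc(F)c1`, which bears C4, O5, O6, H6 and O9. Partner A carries a nitro group on C3 and two methyl groups on C2, and partner B has two fluorine atoms on its aryl ring. Three bonds form: C2-O6, C3-O6 and H6-O5. Two bonds break: O6-H6 and O6-O9. O6 thus closes a ring with C2 and C3, and H6 ends on O5.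

The forecaster reasoned that the nitro group on C3 would withdraw electron density from the double bond. It reasoned that an electrophilic peracid oxygen would react more reluctantly with a depleted alkene. It thought that the two methyl groups on C2 would give back part of that density. It thought that the two fluorine atoms would make the peracid a stronger oxygen donor. The forecaster concluded that these effects would partly offset each other and that the barrier would still stand above that of a plain alkene. It reasoned that the oxygen transfer should be more advanced with an electron-poor alkene, so the forecaster expected O6-O9 to be quite stretched. The forecaster expected the proton transfer to trail slightly behind the oxygen transfer. It concluded that the transition state would be central, with the new carbon-oxygen bonds still long and O6-O9 only partly broken.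

The energy comes next. The setting, unless another is named: electronic energy, B3LYP-D3(BJ)/def2-TZVP//B3LYP-D3(BJ)/def2-SVP, the gas phase, with a barrier measured from the separated molecules. The climb can be divided between the two partners. The 1.9 kcal/mol of electronic energy to distort partner A, the 29.8 kcal/mol of electronic energy to distort partner B and the electronic interaction energy of -17.6 kcal/mol between them add up to the barrier of 14.1 kcal/mol in electronic energy above the separated molecules at B3LYP-D3(BJ)/def2-SVP in the gas phase. Of the two distortions, the electronic distortion energy of partner B at B3LYP-D3(BJ)/def2-SVP in the gas phase, 29.8 kcal/mol, is larger than that of partner A, 1.9 kcal/mol. For the step as a whole the calculation then settles on a barrier that comes to 16.3 kcal/mol in electronic energy above the separated molecules at B3LYP-D3(BJ)/def2-TZVP//B3LYP-D3(BJ)/def2-SVP in the gas phase. The blind forecast of 18.0 kcal/mol for the barrier in electronic energy above the separated molecules at B3LYP-D3(BJ)/def2-TZVP//B3LYP-D3(BJ)/def2-SVP in the gas phase proved 1.7 kcal/mol too high, which counts as a hit. Between the two sides of the equation stands a reaction energy of -47.3 kcal/mol in electronic energy between the separate, relaxed molecules of the two sides at B3LYP-D3(BJ)/def2-TZVP//B3LYP-D3(BJ)/def2-SVP in the gas phase.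

The geometry of the saddle point is the next question. The optimised path has O6-O9 measuring 1.42 Å at the reactant end of the path and O6-O9 measuring 1.85 Å at the transition state. The forecast of 1.90 Å for O6-O9 proved 0.05 Å too long, which counts as a hit. On the proton's route, the computed structures give O6-H6 measuring 0.99 Å at the reactant end of the path and O6-H6 measuring 1.03 Å at the transition state. The receiving oxygen shows H6-O5 measuring 1.55 Å and H6-O5 measuring 0.99 Å at the product end of the path. The blind forecast of 1.50 Å for H6-O5 at the transition state proved 0.05 Å too short, which counts as a hit. Around O6, C3-O6 at the transition state, 2.00 Å, is shorter than C2-O6, 2.06 Å.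

Charge and bond order complete the description of this structure. By bond order is meant the Wiberg bond order in the IAO basis, by charge the IAO charge, at B3LYP-D3(BJ)/def2-SVP. Partner A has given up 0.33 e of charge at the transition state, and partner B has taken up 0.33 e of charge at the transition state. C2-O6 stands at 32% of its change in bond order at the transition state, and C3-O6 stands at 37% of its change in bond order. H6-O5 stands at 24% of its change in bond order, and O6-H6 stands at 13% of its change in bond order. O6-O9 stands at 49% of its change in bond order, and on average the several forming and breaking bonds stand at 31% of their change in bond order. The blind forecast that the transition state would be central does not hold: the saddle point is early.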